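A ring of four atoms, four bonds changing in one motion: the forecaster thought at once that this exchange would be hard. The forecaster reasoned that the moving hydrogen would pass through a place where it is poorly bound to both carbon and oxygen. It reasoned that the new carbon-carbon bond would be only partly made at that moment. The forecaster judged that the groups would help a little. The trigonal carbon with its double bond to nitrogen should be able to take the incoming alkyl group as its bond to oxygen loosens. The neighbouring oxygen-oxygen unit was thought to weaken that carbon-oxygen bond. The alkane should offer nothing to steady the partial bonds. The forecaster pictured an even exchange and expected a transition state midway, with the new carbon-carbon bond still long and the new oxygen-hydrogen bond stretched. The barrier should then be of the kind that goes with four-centre exchange.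

Now I go through it myself. I start with the drawing: `C[CH3:7].[H]/N=[C:6](/C)[O:8]O>>[H]/N=[C:6](/C)[CH2:7]C.O[OH:8]`. I fix the names: partner A is `C[CH3:7]`, which bears H7 and C7, and partner B is `[H]/N=[C:6](/C)[O:8]O`, which bears C6 and O8. C7-H7 breaks. C6-O8 breaks. C6-C7 forms. O8-H7 forms. The four reacting atoms H7, C7, C6 and O8 close the ring of four at the saddle point. That is all the drawing tells me.

Geometry next. I take the carbon-carbon contact. The optimised saddle point has C6-C7 measuring 2.11 Å at the transition state. On this distance, the forecast of 2.10 Å for C6-C7 is 0.01 Å shorter than the calculated value and counts as a hit. For scale, the finished bond is C6-C7 measuring 1.52 Å at the product end of the path.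

Then the hydrogen. On the oxygen side I find O8-H7 measuring 1.31 Å at the transition state. The forecast of 1.30 Å for O8-H7 is 0.01 Å shorter than the calculated value and counts as a hit. On the carbon side the same hydrogen shows C7-H7 measuring 1.34 Å. The fourth edge of the ring is C6-O8 measuring 2.04 Å, which I set against C6-O8 measuring 1.39 Å at the reactant end of the path.

How far has each bond come? I need a convention: the charges are IAO charges and the bond orders are of Wiberg's kind, in the IAO basis, at B3LYP-D3(BJ)/def2-SVP. For the two bonds being made, C6-C7 has covered 33% of the way to its product bond order at the transition state, and O8-H7 has covered 36% of the way to its product bond order. For the two being given up, C7-H7 has covered 56% of the way to its product bond order, and C6-O8 has covered 71% of the way to its product bond order. Over the whole ring, the four forming and breaking bonds have made 49% of their change in bond order on average. As to where the saddle point lies, the blind forecast that the transition state would be central holds: the transition state is central.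

What does it cost to reach this shape? I settle the bookkeeping: the level is M06-2X/def2-TZVP//B3LYP-D3(BJ)/def2-SVP in the gas phase and the energies are given in electronic energy, unless something else is named; a barrier is counted from the separated molecules. I split the cost between the two molecules. In the calculation, the electronic distortion energy of partner A at B3LYP-D3(BJ)/def2-SVP in the gas phase, 23.7 kcal/mol, is smaller than that of partner B, 52.7 kcal/mol. What the bent molecules get back from each other is an electronic interaction energy of -0.5 kcal/mol between the two distorted partners at the transition state at B3LYP-D3(BJ)/def2-SVP in the gas phase.

Now the height itself. A check on the geometry's own level yields a barrier in electronic energy above the separated molecules at B3LYP-D3(BJ)/def2-SVP in the gas phase that comes to 76.0 kcal/mol. A second functional puts down a barrier in electronic energy above the separated molecules at ωB97M-V/def2-TZVP//B3LYP-D3(BJ)/def2-SVP in the gas phase that comes to 82.2 kcal/mol. The one I keep is a barrier in electronic energy above the separated molecules at M06-2X/def2-TZVP//B3LYP-D3(BJ)/def2-SVP in the gas phase that comes to 82.7 kcal/mol. Against that figure, the blind forecast of 78.0 kcal/mol for the barrier in electronic energy above the separated molecules at M06-2X/def2-TZVP//B3LYP-D3(BJ)/def2-SVP in the gas phase lies 4.7 kcal/mol under the calculated value.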